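`CC[N+:5](=[CH2:8])[O-:3].N#C/[CH:7]=[CH:4]/C#N`

Look at the one thing that changes here: the group on N5. You have the ethyl member, `CC[N+:5](=[CH2:8])[O-:3].N#C/[CH:7]=[CH:4]/C#N>>CC[N:5]1[CH2:8][C@@H:7](C#N)[C@H:4](C#N)[O:3]1`, and the cyclopropyl member, `C1CC1[N+:5](=[CH2:8])[O-:3].N#C/[CH:7]=[CH:4]/C#N>>N#C[C@H:7]1[CH2:8][N:5](C2CC2)[O:3][C@@H:4]1C#N`. The partner is the same in both, `N#C/[CH:7]=[CH:4]/C#N`, with its two cyano groups on C7 and C4.

Where does the varied group sit relative to the reacting atoms? It sits on N5, and N5 makes no new bond. Its two neighbours do: C8 forms a new bond to C7, and O3 forms a new bond to C4, so a five-membered ring closes. C8-N5 and C7-C4 each drop to a single bond. The group therefore stands next to both atoms that take on new partners.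

That leaves you with some questions. How high is the barrier with each group? Do C8-C7 and O3-C4 change as evenly in one member as in the other? What charge does C7 carry? And where does the step end?

Take the energies to begin with: the level is ωB97M-V/def2-TZVP//B3LYP-D3(BJ)/def2-SVP in the gas phase, the energies are given in electronic energy and a barrier is counted from the separated molecules, unless something else is named. How does the barrier respond to the new group? From the ethyl member to the cyclopropyl member the barrier in electronic energy above the separated molecules at ωB97M-V/def2-TZVP//B3LYP-D3(BJ)/def2-SVP in the gas phase goes up by 1.3 kcal/mol, from 6.1 kcal/mol to 7.4 kcal/mol.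

Now turn to the two transition states, where bond orders are Wiberg bond orders in the IAO basis and charges are IAO charges, at B3LYP-D3(BJ)/def2-SVP. Where does each one stand on its path? The transition state is central in both members. How far have the new bonds come, and what do C8, O3 and C4 carry? The two members are about the same in the mean share of their change in bond order that the two forming bonds have made, the charge on C8, the charge on O3 and the charge on C4, all at the transition state.

Next, ask how evenly C8-C7 and O3-C4 are changing within each member. The synchronicity at the transition state of the ethyl member, 0.95, is larger than that at the transition state of the cyclopropyl member, 0.84.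

One reacting atom is still open: C7, the carbon that meets C8. The calculation finds a charge of -0.21 e on C7 at the transition state of the ethyl member, set against a charge of -0.19 e on C7 at the transition state of the cyclopropyl member.

And once the ring has closed, where does the step end? The reaction energy in electronic energy between the separate, relaxed molecules of the two sides at ωB97M-V/def2-TZVP//B3LYP-D3(BJ)/def2-SVP in the gas phase for the ethyl member, -31.6 kcal/mol, and that for the cyclopropyl member, -32.2 kcal/mol, are about the same.

Finally, put the barrier change you saw beside the barriers from the method used for the geometries: the barrier in electronic energy above the separated molecules at B3LYP-D3(BJ)/def2-SVP in the gas phase for the ethyl member, 1.9 kcal/mol, and that for the cyclopropyl member, 2.5 kcal/mol, are about the same.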